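Which molecules stand on the two sides of `O=[C:8]([CH:1]=[N+:7]=[N-:4])[CH2:5]C1OCCO1>>[N:4]#[N:7].O=[C:8]=[CH:1][CH2:5]C1OCCO1`, and which bonds are new or gone between them?

As drawn, from left to right, this step is a Wolff rearrangement.

The left side is one molecule, a diazo ketone. Its carbonyl carbon C8 is bonded to the methylene carbon C5 and to C1, the carbon of the diazo group. C5 carries a dioxolane ring, attached at the ring carbon between the two oxygens, and it is through this methylene carbon that the ring is joined to C8. That ring has five members. C1 carries one hydrogen and is double-bonded as drawn to N7, the central nitrogen, which has the formal positive charge. N4, at the end of the chain, has the formal negative charge.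

The right side is two molecules: dinitrogen, made of N4 and N7, and a ketene whose chain runs from the oxygen through C8 and C1 to C5. Each of these two is drawn without formal charges.

C5-C1 forms as a new single bond. C5-C8, a single bond as drawn, is lost. C1-N7 breaks, and that parts the nitrogen pair from the carbon chain. C8-C1, single on the left, rises to a double bond, which gives C8 two double bonds, one to oxygen and one to C1. N7-N4, double on the left, is a triple bond on the right.

The level is B3LYP-D3(BJ)/def2-SVP in the gas phase, for geometries and harmonic frequencies too; a reaction energy here is the product side's energy less the reactant side's, taken between the separate, relaxed molecules of the two sides; in this class one molecule becomes two. The correction of this step is -2.8 kcal/mol: its reaction energy is -23.7 kcal/mol in electronic energy and -26.5 kcal/mol with zero-point energy. The correction is a change in zero-point energy, the energy that every vibration keeps even at absolute zero: two molecules made from one have fewer vibrations together than the one had. For the 8,144 computed steps of whatever class in which one molecule becomes two, the largest with 24 non-hydrogen atoms, the corrections centre on a median of -3.8 kcal/mol, with four in five between -5.0 kcal/mol and -2.4 kcal/mol; a step of an unknown class can go by this: take 3.8 kcal/mol off its electronic reaction energy, give or take 1.4 kcal/mol. Narrowed to this class (110 counted steps) the median correction is -2.9 kcal/mol and four in five fall between -3.0 kcal/mol and -2.7 kcal/mol; the step told here stands inside that range. To estimate the reaction energy with zero-point energy of a further step of this class, take 2.9 kcal/mol off its electronic reaction energy and allow 0.2 kcal/mol, that range's farthest reach from its median; such a margin covers the correction alone and says nothing of how accurate either reaction energy is. On this step the coarser rule gives -27.5 kcal/mol against -26.5 kcal/mol computed: 1.0 kcal/mol apart, inside the coarser rule's margin of 1.4 kcal/mol. The class's rule on this step: -23.7 kcal/mol less 2.9 kcal/mol gives -26.6 kcal/mol, 0.1 kcal/mol from the computed -26.5 kcal/mol, inside the class's margin of 0.2 kcal/mol; on this step the class's rule is the closer of the two. B3LYP-D3(BJ)/def2-SVP puts this step's electronic reaction energy too high: on the same geometries ωB97M-V/def2-TZVP gives -35.3 kcal/mol.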